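`CO[C:2]1=[C:5](OC(C)=O)[C@@H:1]2CC[C@H:7]1[C:8]2=[O:4]`

The ketone carbon C8 of `CO[C:2]1=[C:5](OC(C)=O)[C@@H:1]2CC[C@H:7]1[C:8]2=[O:4]` forms a one-atom bridge between C1 and C7. C1 is bonded to C5, which carries the acetoxy group, and C7 is bonded to C2, which carries the methoxy group. C5 and C2 share the double bond of the six-membered ring, whose remaining two atoms are methylene groups. The step as drawn is `CO[C:2]1=[C:5](OC(C)=O)[C@@H:1]2CC[C@H:7]1[C:8]2=[O:4]>>CO[C:2]1=[CH:7]CC[CH:1]=[C:5]1OC(C)=O.[C-:8]#[O+:4]`. As drawn, from left to right, this step is a cheletropic loss of carbon monoxide from a cyclic ketone to a diene.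

Reading the two sides against each other, C1-C8 and C7-C8 break, C1-C5 and C2-C7 each rise to a double bond, C5-C2 drops to a single bond, and C8-O4 ends as the triple bond of carbon monoxide. The acetoxy and methoxy groups remain on C5 and C2 in the diene `COC1=CCCC=C1OC(C)=O`. What height does the saddle point between these structures have, and what does the reaction energy come to? How far do those two numbers differ from level to level?

The saddle point and the minima on both sides were optimised at B3LYP-D3(BJ)/def2-SVP, and every other level in this discussion is a single point on those geometries. Barriers are counted from the reactant at its lowest located minimum; unless something else is named they are given in electronic energy, in the gas phase, at B3LYP-D3(BJ)/def2-SVP. The saddle point of this step comes with a barrier of 36.5 kcal/mol in electronic energy above the reactant at its lowest located minimum at B3LYP-D3(BJ)/def2-SVP in the gas phase. For the two sides the calculation gives a reaction energy in electronic energy between the separate, relaxed molecules of the two sides at B3LYP-D3(BJ)/def2-SVP in the gas phase that comes to 8.4 kcal/mol.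

A change of basis set comes next, with a barrier of 34.6 kcal/mol in electronic energy above the reactant at its lowest located minimum at B3LYP-D3(BJ)/6-31G(d)//B3LYP-D3(BJ)/def2-SVP in the gas phase. Between the two sides stands a reaction energy in electronic energy between the separate, relaxed molecules of the two sides at B3LYP-D3(BJ)/6-31G(d)//B3LYP-D3(BJ)/def2-SVP in the gas phase that comes to 8.8 kcal/mol. Set against B3LYP-D3(BJ)/def2-SVP, B3LYP-D3(BJ)/6-31G(d)//B3LYP-D3(BJ)/def2-SVP lowers the barrier, counted from the reactant at its lowest located minimum, by 1.9 kcal/mol, both in electronic energy in the gas phase.

Returning to the basis set of the optimisation, a change of functional brings a barrier of 43.1 kcal/mol in electronic energy above the reactant at its lowest located minimum at PBE0-D3(BJ)/def2-SVP//B3LYP-D3(BJ)/def2-SVP in the gas phase. The two sides are then separated by a reaction energy in electronic energy between the separate, relaxed molecules of the two sides at PBE0-D3(BJ)/def2-SVP//B3LYP-D3(BJ)/def2-SVP in the gas phase that comes to 19.2 kcal/mol. Set against B3LYP-D3(BJ)/def2-SVP, PBE0-D3(BJ)/def2-SVP//B3LYP-D3(BJ)/def2-SVP raises the barrier, counted from the reactant at its lowest located minimum, by 6.6 kcal/mol, both in electronic energy in the gas phase.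

Another functional on that basis set yields a barrier of 44.2 kcal/mol in electronic energy above the reactant at its lowest located minimum at ωB97X-D/def2-SVP//B3LYP-D3(BJ)/def2-SVP in the gas phase. Its counterpart for the two sides is a reaction energy in electronic energy between the separate, relaxed molecules of the two sides at ωB97X-D/def2-SVP//B3LYP-D3(BJ)/def2-SVP in the gas phase that comes to 12.3 kcal/mol. Set against B3LYP-D3(BJ)/def2-SVP, ωB97X-D/def2-SVP//B3LYP-D3(BJ)/def2-SVP raises the barrier, counted from the reactant at its lowest located minimum, by 7.7 kcal/mol, both in electronic energy in the gas phase.

Finally, this functional is paired with a different basis set, and the saddle point comes with a barrier of 40.3 kcal/mol in electronic energy above the reactant at its lowest located minimum at ωB97X-D/def2-TZVP//B3LYP-D3(BJ)/def2-SVP in the gas phase. The two sides now stand apart by a reaction energy in electronic energy between the separate, relaxed molecules of the two sides at ωB97X-D/def2-TZVP//B3LYP-D3(BJ)/def2-SVP in the gas phase that comes to 6.8 kcal/mol. Set against B3LYP-D3(BJ)/def2-SVP, ωB97X-D/def2-TZVP//B3LYP-D3(BJ)/def2-SVP raises the barrier, counted from the reactant at its lowest located minimum, by 3.8 kcal/mol, both in electronic energy in the gas phase.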